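`N#C[C:2]1=[C:11](C#N)[C@H:7]2[CH:8]=[CH:10][C@@H:9]1[CH2:5][CH2:4]2`

Cyano groups sit on C2 and C11, directly next to the reacting carbons C7 and C9, in the reaction `N#C[C:2]1=[C:11](C#N)[C@H:7]2[CH:8]=[CH:10][C@@H:9]1[CH2:5][CH2:4]2>>N#C[c:2]1[c:11](C#N)[cH:7][cH:8][cH:10][cH:9]1.[CH2:5]=[CH2:4]`. As drawn, from left to right, this step is a retro-Diels-Alder loss of an alkene from a bicyclooctadiene to an arene. In the reactant, C7 and C9 are bridgehead carbons, each bearing one hydrogen and linked by three bridges of two carbons each. One bridge is the double bond C11-C2, with C11 bonded to C7 and C2 bonded to C9. The second is the double bond C10-C8, which has one hydrogen on each carbon and no other group, with C8 bonded to C7 and C10 bonded to C9. The third is a pair of methylene carbons, C4 on C7 and C5 on C9, joined by a single bond. Two bonds break in this step, C7-C4 and C9-C5. C5-C4 rises to a double bond. Its two carbons leave as ethene, `C=C`. C7-C11, C7-C8, C2-C9 and C9-C10 gain double-bond character. C11-C2 and C10-C8 give up their drawn double bonds and become bonds of the benzene ring of `N#Cc1ccccc1C#N`. A solvent model enters by single points alone, on the geometries optimised in the gas phase; barriers are heights above the reactant at its lowest located minimum; the barriers told here are electronic energies, all at B3LYP-D3(BJ)/def2-SVP. In the gas phase this step's barrier is 30.2 kcal/mol; in a conductor-like polarizable continuum model of toluene it is 29.6 kcal/mol, and the shift is -0.6 kcal/mol. Taking the 158 counted steps of the class together, a median shift of -0.4 kcal/mol is found, and a span of -0.6 kcal/mol to -0.1 kcal/mol for eight of ten; this step belongs to those counted and lies at the lower edge of that span. For a further step that belongs to this class, the barrier in the conductor-like model of toluene is estimated as the one in the gas phase less 0.4 kcal/mol, plus or minus 0.3 kcal/mol, the farthest that the span runs from its median; the margin is as wide as the shift scatters in the class and says nothing of a model's accuracy; more than half of the median shift is margin here (0.3 kcal/mol of 0.4 kcal/mol): the direction carries to a further step, the size much less so. Worked through for this step, 30.2 kcal/mol less 0.4 kcal/mol equals 29.8 kcal/mol, beside 29.6 kcal/mol computed in the conductor-like model of toluene; the gap, 0.2 kcal/mol, lies inside the margin; had nothing been taken off, 0.6 kcal/mol would lie between the two.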